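Notes to self on the ethane loss from `CCC(O)NC(O)O`. The forecaster could see the drawn structures, the bonds that change, the method and the medium. It could see no energy, no distance and no bond order from the calculation.

What the drawing says: `C[CH2:3][CH:1](O)[NH:7][CH:2](O)O>>O[C-:2](O)/[NH+:7]=[CH:1]\O.C[CH3:3]`. The ethyl group hangs on C1 through C3. C1 also carries a hydroxyl group and is joined to N7. N7 is joined to C2, and C2 carries two hydroxyl groups and H2. Over the step C1-C3 breaks, C2-H2 breaks and C3-H2 forms. The ethyl group leaves as `CC`. What remains is `O/[CH:1]=[NH+:7]\[C-:2](O)O`, drawn with a positive formal charge on N7 and a negative one on C2.

Now the forecast. The forecaster reasoned that H2 has to travel through a tight cyclic array of the reacting atoms. It expected this tightness to push the barrier up. The forecaster argued that a fragment with separated charges should be a costly product next to a neutral reactant. It thought that the hydroxyl groups would help somewhat. It concluded that a costly product should mean a high barrier and a late transition state. The forecaster pictured the carbon-carbon bond as stretched beyond a normal single bond at the saddle point. It expected the new bond to H2 to be only moderately above its finished length.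

On to the calculation, geometry before energy. C1-C3 starts from a C1-C3 distance of 1.55 Å at the reactant end of the path, and the optimised saddle point has a C1-C3 distance of 2.65 Å at the transition state. On that distance: the forecast of 2.15 Å for C1-C3 came out 0.50 Å too short. The bond that takes up H2 shows a C3-H2 distance of 1.40 Å and ends at a C3-H2 distance of 1.10 Å at the product end of the path. The blind forecast of 1.40 Å for C3-H2 at the transition state came out exactly right, which counts as a hit. The bond that gives up H2 begins with a C2-H2 distance of 1.11 Å at the reactant end of the path, and at the saddle point C3-H2 at the transition state, 1.40 Å, and C2-H2, 1.39 Å, are about the same.

The motion across the top comes with a single imaginary frequency of 1522i cm-1. Within that mode, of the stretching of the three forming and breaking bonds in the imaginary mode, C3-H2 makes up 53%, and of the stretching of the three forming and breaking bonds in the imaginary mode, C2-H2 makes up 47%. For the carbon-carbon bond, of the stretching of the three forming and breaking bonds in the imaginary mode, C1-C3 makes up 0%.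

A convention before the next set of numbers: by bond order is meant the Wiberg bond order in the IAO basis, by charge the IAO charge, at B3LYP-D3(BJ)/def2-SVP. For the hydrogen's new partner, C3-H2 has covered 50% of the way to its product bond order at the transition state. For its old partner, C2-H2 has covered 50% of the way to its product bond order. For the bond to the ethyl group, C1-C3 has covered 71% of the way to its product bond order. Averaged, the three forming and breaking bonds have made 57% of their change in bond order on average. I also note a synchronicity of 0.88 at the transition state, and the path has a single stage. Where the saddle point sits along the path: the blind forecast that the transition state would be late does not hold: the transition state is central.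

Charges, reactant beside saddle point for the same atom. The departing carbon goes from C3 with a charge of -0.27 e at the reactant end of the path to C3 with a charge of -0.42 e at the transition state. The carbon it leaves goes from C1 with a charge of 0.19 e at the reactant end of the path to C1 with a charge of 0.07 e at the transition state.

Finally the energies, and the convention for them: energies are given in electronic energy at M06-2X/def2-TZVP//B3LYP-D3(BJ)/def2-SVP in the gas phase, unless something else is named, and a barrier is counted from the minimum at the reactant end of the path. Across the step the computed result is a reaction energy in electronic energy between the minima at the two ends of the path at M06-2X/def2-TZVP//B3LYP-D3(BJ)/def2-SVP in the gas phase that comes to 53.9 kcal/mol. For the climb I wrote down a barrier of 82.0 kcal/mol in electronic energy above the minimum at the reactant end of the path at B3LYP-D3(BJ)/def2-SVP in the gas phase. A second functional on the same structures has a barrier of 92.4 kcal/mol in electronic energy above the minimum at the reactant end of the path at ωB97M-V/def2-TZVP//B3LYP-D3(BJ)/def2-SVP in the gas phase. The value to remember is a barrier of 92.1 kcal/mol in electronic energy above the minimum at the reactant end of the path at M06-2X/def2-TZVP//B3LYP-D3(BJ)/def2-SVP in the gas phase. As for the height, the blind forecast of 58.0 kcal/mol for the barrier in electronic energy above the minimum at the reactant end of the path at M06-2X/def2-TZVP//B3LYP-D3(BJ)/def2-SVP in the gas phase came out 34.1 kcal/mol too low.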